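`CCO[C@@H:9](C)[C:8](=O)[N:7]=[N+:4]=[N-:3]`

Two bonds have to break, C9-C8 and N7-N4, and one has to form, C9-N7. In `CCO[C@@H:9](C)[C:8](=O)[N:7]=[N+:4]=[N-:3]`, C9 carries the ethoxy group, a methyl group and a hydrogen, and it is bonded to the carbonyl carbon C8. In `CCO[C@@H:9](C)[N:7]=[C:8]=O`, the same carbon stands on N7, and C8-N7 rises to a double bond. N4 and N3 leave as `[N:4]#[N:3]`, with N4-N3 as its triple bond.

As drawn, from left to right, this step is a Curtius rearrangement.

What has to be known next is where the structures come from and which level delivers each number. The saddle point and the minima on both sides were optimised at B3LYP-D3(BJ)/def2-SVP, and every other level here is a single point on those geometries. Two questions follow from this. How far does the barrier differ from level to level? What does each level make of the reaction energy? One convention has to be settled before any number can be trusted: unless something else is named, an energy here is an electronic energy at B3LYP-D3(BJ)/def2-SVP in the gas phase, and a barrier is counted from the reactant at its lowest located minimum.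

A careful reader asks for the differences ahead of the barriers themselves. What does the dispersion term contribute at the geometry's own level? At B3LYP-D3(BJ)/def2-SVP, in electronic energy, the D3(BJ) dispersion term moves the barrier, counted from the reactant at its lowest located minimum, by 0.1 kcal/mol, which counts as about the same.

Then the basis set has to be tested. What does B3LYP-D3(BJ)/6-31G(d) do to the number? Set against B3LYP-D3(BJ)/def2-SVP, B3LYP-D3(BJ)/6-31G(d)//B3LYP-D3(BJ)/def2-SVP lowers the barrier, counted from the reactant at its lowest located minimum, by 4.5 kcal/mol, both in electronic energy in the gas phase.

On that basis set, a second name needs checking. What does M06-2X/6-31G(d) do? Set against B3LYP-D3(BJ)/def2-SVP, M06-2X/6-31G(d)//B3LYP-D3(BJ)/def2-SVP lowers the barrier, counted from the reactant at its lowest located minimum, by 1.7 kcal/mol, both in electronic energy in the gas phase.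

The basis set of the geometry returns with a third name. What shift comes with it? Set against B3LYP-D3(BJ)/def2-SVP, PBE0-D3(BJ)/def2-SVP//B3LYP-D3(BJ)/def2-SVP raises the barrier, counted from the reactant at its lowest located minimum, by 5.1 kcal/mol, both in electronic energy in the gas phase.

One level remains to be examined. What shift comes with this one? Set against B3LYP-D3(BJ)/def2-SVP, PBE0-D3(BJ)/def2-TZVP//B3LYP-D3(BJ)/def2-SVP moves the barrier, counted from the reactant at its lowest located minimum, by 0.2 kcal/mol, which counts as about the same, both in electronic energy in the gas phase.

A shift leaves the reader doing arithmetic, so the plain values are needed too. What is the barrier itself, level by level? On the geometries optimised at B3LYP-D3(BJ)/def2-SVP, the saddle point's and those of the minima on both sides, the barrier in electronic energy above the reactant at its lowest located minimum in the gas phase comes to 34.0 kcal/mol at B3LYP-D3(BJ)/def2-SVP, 34.0 kcal/mol at B3LYP/def2-SVP, 29.6 kcal/mol at B3LYP-D3(BJ)/6-31G(d), 32.3 kcal/mol at M06-2X/6-31G(d), 39.2 kcal/mol at PBE0-D3(BJ)/def2-SVP and 34.2 kcal/mol at PBE0-D3(BJ)/def2-TZVP.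

The far side of the step needs its own check. What separates the molecules on the left from those on the right? For the geometry's own level the calculation has a reaction energy of -49.6 kcal/mol in electronic energy between the separate, relaxed molecules of the two sides at B3LYP-D3(BJ)/def2-SVP in the gas phase, and beside it stands a reaction energy of -52.8 kcal/mol in electronic energy between the separate, relaxed molecules of the two sides at B3LYP/def2-SVP//B3LYP-D3(BJ)/def2-SVP in the gas phase. The next two entries are a reaction energy of -50.4 kcal/mol in electronic energy between the separate, relaxed molecules of the two sides at B3LYP-D3(BJ)/6-31G(d)//B3LYP-D3(BJ)/def2-SVP in the gas phase and a reaction energy of -55.3 kcal/mol in electronic energy between the separate, relaxed molecules of the two sides at M06-2X/6-31G(d)//B3LYP-D3(BJ)/def2-SVP in the gas phase. The remaining two are a reaction energy of -45.6 kcal/mol in electronic energy between the separate, relaxed molecules of the two sides at PBE0-D3(BJ)/def2-SVP//B3LYP-D3(BJ)/def2-SVP in the gas phase and a reaction energy of -49.3 kcal/mol in electronic energy between the separate, relaxed molecules of the two sides at PBE0-D3(BJ)/def2-TZVP//B3LYP-D3(BJ)/def2-SVP in the gas phase. Outside that comparison, ωB97M-V/def2-TZVP, which benchmarks usually find more accurate, gives this step a barrier of 28.4 kcal/mol and a reaction energy of -58.9 kcal/mol on the same geometries.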